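`C[C@H:4]1[CH:9]=[C:6](C=O)[CH2:1][C:2]1=[O:8]>>C/[CH:4]=[CH:9]/[C:6](C=O)=[CH2:1].[C-:2]#[O+:8]`

`C[C@H:4]1[CH:9]=[C:6](c2cccc(C#N)c2)[CH2:1][C:2]1=[O:8]>>C/[CH:4]=[CH:9]/[C:6](c1cccc(C#N)c1)=[CH2:1].[C-:2]#[O+:8]`

The pair shown is made of two reactions of a single class: from left to right as drawn, a cheletropic loss of carbon monoxide from a cyclic ketone to a diene each time.

The formyl member and the 3-cyanophenyl member share the same ring on the left-hand side: five carbons in the sequence C4, C9, C6, C1, C2, with C2 bonded to C4. C2 is the carbonyl carbon and carries O8, C1 is a methylene carbon, C4 carries a methyl group, and C9 and C6 share the ring's double bond. The right-hand side of each reaction holds two molecules: an open-chain diene with the carbon sequence C4, C9, C6, C1, and carbon monoxide, made of C2 and O8. C4-C2 breaks and C1-C2 breaks, and the ring is gone. C4-C9 rises to a double bond, and C6-C1 rises to a double bond. C9-C6 drops to a single bond. C2-O8, drawn double on the left-hand side, is drawn triple in carbon monoxide. The one group changed between the two reactions is the group on C6: a formyl group in the formyl member, a 3-cyanophenyl group in the 3-cyanophenyl member. On both sides it sits directly on C6, an atom whose bonds change. On the left-hand side C6 is a ring atom and a direct neighbour of C1, one of the two carbons that part from C2. On the right-hand side C6 is an inner carbon of the diene, between C9 and C1.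

Structures are not part of the comparison: reactants and products are those optimised at B3LYP-D3(BJ)/def2-SVP for both levels; which member has the lower, that is the more negative, reaction energy is said only for differences above 1.0 kcal/mol; gas phase and electronic energy are common to the four reaction energies; both reaction energies are defined alike: the difference between the separate, relaxed molecules of the two sides, with the left-hand side subtracted. For the reaction energy at B3LYP-D3(BJ)/def2-SVP the calculation returns 28.5 kcal/mol for the formyl member and 29.8 kcal/mol for the 3-cyanophenyl member; the two differ by 1.3 kcal/mol, with the formyl member the lower. Taken at B3LYP-D3(BJ)/def2-TZVP, the reaction energy is 22.8 kcal/mol in the formyl member's case and 22.9 kcal/mol in the 3-cyanophenyl member's: a difference of 0.1 kcal/mol, too close to call. The difference, the 3-cyanophenyl member's reaction energy less the formyl member's, is what a formal exchange would cost or give: the 3-cyanophenyl member's reaction forwards together with the formyl member's backwards. Between B3LYP-D3(BJ)/def2-SVP and B3LYP-D3(BJ)/def2-TZVP the shifts in reaction energy are -5.7 kcal/mol for the formyl member, -6.9 kcal/mol for the 3-cyanophenyl member; that takes the difference from +1.3 kcal/mol to +0.1 kcal/mol: a change of 1.2 kcal/mol. From 264 reactions of this class 320 pairs were formed and counted: signs aside, the median is 6.2 kcal/mol for a reaction energy's shift and 0.3 kcal/mol for a difference's change, and 0.7 kcal/mol bounds the change in eight pairs out of ten; for the 192 pairs that can be ranked at B3LYP-D3(BJ)/def2-SVP, the ranking at B3LYP-D3(BJ)/def2-TZVP is the same in 162, reversed in 1 and too close to call in 29; this pair is part of that count. If the pair is a new one of this class, the difference at B3LYP-D3(BJ)/def2-SVP serves as the estimate at B3LYP-D3(BJ)/def2-TZVP, to within 0.7 kcal/mol eight times out of ten; the ranking is kept in 162 of 192 ranked pairs; one reaction energy alone shifts by 6.2 kcal/mol in the median, at least double the 0.3 kcal/mol of a difference; agreement between the two settings is counted; the accuracy of either level is a separate matter. The rule, applied to this pair, misses by 1.2 kcal/mol, outside the 0.7 kcal/mol allowed; the formyl member lies lower at B3LYP-D3(BJ)/def2-SVP, while at B3LYP-D3(BJ)/def2-TZVP no lower member can be named.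

How often such an estimate holds was counted on some computed cases of the class; for further cases it may hold less often.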